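`[Pd+:3]<-1(<-[P:5](c2ccccc2[P:4]1(C)C)(C)C)[CH2:1][CH2:6]c1cc(Cl)cc2c(c(coc21)/C=C1\SC(=S)N(C1=O)CC=C)=O`

Next to Pd3 sit P4 and P5, the ends of one chelate ring, and the alkyl carbon C1. One step out from the metal lies C6, which carries H6 and a chlorinated chromone. That chromone holds, through an exocyclic carbon-carbon double bond, a thiazolidine ring with a thione, a carbonyl and an allyl group on its nitrogen. The step reads `[Pd+:3]<-1(<-[P:5](c2ccccc2[P:4]1(C)C)(C)C)[CH2:1][CH2:6]c1cc(Cl)cc2c(c(coc21)/C=C1\SC(=S)N(C1=O)CC=C)=O>>[PdH+:3]<-1<-2(<-[P:5](C)(c3c(cccc3)[P:4]1(C)C)C)<-[CH:6](=[CH2:1]2)c1cc(cc2c(c(coc12)/C=C1/C(=O)N(CC=C)C(S1)=S)=O)Cl`. The step is the loss of a beta hydrogen from a cationic palladium alkyl to the metal. As drawn, Pd3-H6 forms, and C6-H6 breaks; C6 joins Pd3 as part of the bound alkene. The neural network potential OrbMol v2 produced coordinates and energies. The ligands on Pd3 at the start include bis(dimethylphosphino)benzene. At the start H6 and C6 are held by Pd3 in an agostic contact that is not drawn. At the start C1 stands across Pd3 from P4, at the end the former H6 from P5, and no rearranged form was computed.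

The forecaster had a note on the starting form, the drawing and the kind of step, and no number. The forecaster reasoned that the cationic metal already held the C6-H6 bond, so the start stood well along the path and no ligand had to leave: H6 only had to slide onto Pd3 while C1 and C6 became a side-on alkene, which pointed to a small barrier. Against that, the rigid, electron-rich chelate set the new hydride opposite P5, one strong donor facing another, and a weaker alkene took over from the strongly donating C1 opposite P4. A cationic metal also gained less from pushing electrons back into the alkene than a neutral one would, though the electron-poor aryl on C6 made the alkene a better acceptor. That aryl, the forecaster thought, also conjugated with the new double bond and weakened the benzylic C6-H6 bond, trimming the cost, while its bulk added mild crowding near the phosphine methyl groups. The forecaster settled on a mildly uphill step with a barrier only a little above the product, and on a late, product-like saddle with Pd3-H6 almost finished and C6-H6 largely broken.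

What came out of the calculation? OrbMol v2 was fitted to ωB97M-V/def2-TZVPD, and a small network trained at that level on like steps corrected its electronic energies. The complex is a cation with one charge, computed without a counterion. Zero-point energy is left out of the electronic energies, and a hydrogen moves in this step. Gas-phase electronic energy is meant, measured from the first minimum, save where noted. The step takes a climb of 5.1 kcal/mol in electronic energy to the saddle point. One initial conformer stands behind the barrier. The guess for the barrier in electronic energy, 6.5 kcal/mol, ended up 1.4 kcal/mol too high. Its cost comes to 4.2 kcal/mol as the free energy of activation at 298 K and one atmosphere (Grimme's treatment of low modes). Thermal terms stem from the uncorrected potential. The second minimum sits 1.7 kcal/mol above the first in electronic energy. The guess for end minus start in electronic energy, 4.5 kcal/mol, was 2.8 kcal/mol too high. In free energy at 298 K, end minus start is 1.0 kcal/mol.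

Did the saddle land where the forecast put it? Start with the bond that breaks. C6-H6 runs from 1.18 Å in the starting form to 1.70 Å at the top of the barrier. For C6-H6 at the transition state the guess was 1.50 Å, 0.20 Å too short. Now the bond that forms. Pd3-H6 moves from 1.59 Å at the top of the barrier to 1.58 Å in the final form. The guess for Pd3-H6 in the transition structure, 1.62 Å, was 0.03 Å too long. Next come the carbons on the metal. In the starting form Pd3-C6 is 2.36 Å, at the top of the barrier 2.28 Å. Pd3-C1 moves from 2.03 Å through 2.15 Å at the top of the barrier to 2.29 Å. C1-C6 reads 1.41 Å at the top of the barrier, against 1.50 Å in the starting form and 1.36 Å in the final form. Last, the chelate and the moving hydrogen. Pd3-P4 reads 2.27 Å at the top of the barrier, against 2.34 Å in the starting form and 2.23 Å in the final form. Pd3-P5 reads 2.31 Å at the top of the barrier, against 2.23 Å in the starting form and 2.34 Å in the final form. The angle C6-H6-Pd3 moves from 88° at the top of the barrier to 68° in the final form.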